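The structure `[CH2:3]=[CH:9][CH2:5][O:6][C:2](=[CH2:7])OCC` has one substituent on its reacting chain. C2 bears an ethoxy group, is double-bonded to the methylene end C7 and is singly bonded to O6. O6 holds the allyl group through C5, C5 is joined to C9, and C9 is double-bonded to the methylene end C3. The ethoxy group stands outside the chain of six atoms, and C5, C9, C3 and C7 carry hydrogen alone.

The step is `CCO[C:2]([O:6][CH2:5][CH:9]=[CH2:3])=[CH2:7]>>CCO[C:2](=[O:6])[CH2:7][CH2:3][CH:9]=[CH2:5]`. C7-C3 forms and O6-C5 breaks. C2-O6 rises to a double bond, and C5-C9 rises to a double bond. C7-C2 drops to a single bond, and C9-C3 drops to a single bond. The product is `C=CCCC(=O)OCC`.

Both paths make and break these very bonds, and they go by different names. In each the reacting atoms form a ring of six atoms at the transition state, a chair on one path and a boat on the other.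

The forecaster reasoned that the chair would keep the two three-atom halves staggered. It thought that the boat would lay those halves over one another, with eclipsed carbon-hydrogen bonds on C3 and C7. The forecaster reasoned that no large group on the allyl portion could favour the boat. The forecaster argued that the ethoxy group on C2 would act on both paths alike. The forecaster expected that the chair would have the lower barrier, and it judged that the gap would stay close to that of the same array without the ethoxy group, moderated slightly.

Unless something else is named, an energy here is an electronic energy at ωB97M-V/def2-TZVP on geometries from B3LYP-D3(BJ)/def2-SVP in the gas phase, and a barrier is counted from the reactant at its lowest located minimum. The blind forecast that the chair path would have the lower barrier holds: the barrier in electronic energy above the reactant at its lowest located minimum at ωB97M-V/def2-TZVP//B3LYP-D3(BJ)/def2-SVP in the gas phase on the boat path, 27.6 kcal/mol, is higher than that on the chair path, 24.7 kcal/mol. As for the size of the separation, the blind forecast of 5.0 kcal/mol for the gap by which the chair path would lie below the other, both barriers taken in electronic energy above the reactant at its lowest located minimum at ωB97M-V/def2-TZVP//B3LYP-D3(BJ)/def2-SVP in the gas phase, came out 2.1 kcal/mol too large.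

The transition states themselves come next. By bond order is meant the Wiberg bond order in the IAO basis, by charge the IAO charge, at B3LYP-D3(BJ)/def2-SVP. The transition state is early in both paths. On the chair path the two bonds to watch are C7-C3 and O6-C5, and at the chair transition state, C7-C3 is less advanced than O6-C5. The boat path poses the same question of these two bonds, and at the boat transition state, C7-C3 is less advanced than O6-C5.

Returning to the barriers, the chair path is favoured over the boat path, of the paths computed, and the barrier in electronic energy above the reactant at its lowest located minimum at ωB97M-V/def2-TZVP//B3LYP-D3(BJ)/def2-SVP in the gas phase of the chair path lies 2.9 kcal/mol below that of the boat path. Both paths join `C=CCOC(=C)OCC` to `C=CCCC(=O)OCC`, and the reaction energy in electronic energy between the separate, relaxed molecules of the two sides at ωB97M-V/def2-TZVP//B3LYP-D3(BJ)/def2-SVP in the gas phase on the boat path, -36.4 kcal/mol, and that on the chair path, -36.4 kcal/mol, are about the same.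

What then sets the two saddle points apart? The two paths are about the same in the mean share of their change in bond order that the two forming and breaking bonds have made, the charge on C7, the charge on O6, the charge on C5 and the charge on C3, all at the transition state. The two part in their synchronicity, and the synchronicity at the chair transition state, 0.73, is larger than that at the boat transition state, 0.66.

A final comparison takes the energies from the geometry optimisation itself: the barrier in electronic energy above the reactant at its lowest located minimum at B3LYP-D3(BJ)/def2-SVP in the gas phase on the boat path, 22.5 kcal/mol, is higher than that on the chair path, 20.1 kcal/mol.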